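`COC(=O)C[CH2:9][S:6][S@:2](C(C)(C)C)=[O:1]`

Look at the reacting atoms as drawn, and start with what sits on them. S2 carries a tert-butyl group and a doubly bonded oxygen, O1, and it is joined to a second sulfur, S6. What stands on the other side of S6? You find C9, a methylene carbon that bears H9 and one further hydrogen; its neighbour, a second methylene carbon, carries the methyl ester group. Here is the reaction: `COC(=O)C[CH2:9][S:6][S@:2](C(C)(C)C)=[O:1]>>COC(=O)C[CH:9]=[S:6].CC(C)(C)[S:2][OH:1]`. As drawn, from left to right, this step is a syn elimination of a thiosulfinate over five centres, giving a thiocarbonyl compound and a sulfenic acid. Which bonds change, then? The H9-C9 bond breaks, and H9 moves to O1, where the H9-O1 bond forms. The S6-S2 bond breaks as well, and the molecule comes apart in two. In the thiocarbonyl compound `COC(=O)C[CH:9]=[S:6]`, C9-S6 rises to a double bond and C9 now bears one hydrogen. In the sulfenic acid `CC(C)(C)[S:2][OH:1]`, S2-O1 drops to a single bond. And at the saddle point? There H9, O1, S2, S6 and C9 form a ring of five atoms. Geometries from B3LYP-D3(BJ)/def2-SVP; on them electronic energies in the gas phase, barriers from the reactant at its lowest located minimum. Between B3LYP/def2-SVP and B3LYP-D3(BJ)/def2-SVP this step's barrier moves by +1.1 kcal/mol: from 16.2 kcal/mol to 17.3 kcal/mol. The median move among 96 steps of its class computed alike is +0.7 kcal/mol; eight of ten of those steps lie between +0.1 kcal/mol and +1.9 kcal/mol: this step lies inside that span. Here the allowance outweighs the class's median move, +0.7 kcal/mol; what carries over to a next step computed alike is the barrier at B3LYP/def2-SVP plus the class's median, with an allowance of 1.2 kcal/mol, as an estimate of the barrier at B3LYP-D3(BJ)/def2-SVP: the sum lay that near in eight of ten or more of the steps counted. Left as it stands, this step's 16.2 kcal/mol at B3LYP/def2-SVP lies 1.1 kcal/mol from its barrier at B3LYP-D3(BJ)/def2-SVP; the sum with the median, 16.9 kcal/mol, is 0.4 kcal/mol off, within the allowance. This step is itself among the 96 steps counted. Oxidised sulfur needs a larger basis than def2-SVP. B3LYP-D3(BJ)/def2-SVP puts this step's barrier too low: on the same geometries ωB97M-V/def2-TZVP gives 27.6 kcal/mol.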